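On seeing `CO[CH2:8][C@H:3](C=O)[O:2][C:6](SC)=[S:4]>>CO/[CH:8]=[CH:3]/C=O.CS[C:6](=[O:2])[SH:4]`, the forecaster thought of a hydrogen passed across a cyclic arrangement of atoms. The step drawn here, read from left to right, is a Chugaev elimination.

What can be read off the drawing alone? C8 carries the methoxy group and H8. C3 carries the aldehyde group and O2, and O2 links C3 to C6, which holds S4 as a thiocarbonyl sulfur and also bears a methylthio group. H8-S4 forms, while H8-C8 and C3-O2 break. C8-C3 rises to a double bond, O2-C6 rises to a double bond, and C6-S4 drops to a single bond. The two products are `CO/C=C/C=O` and `CSC(=O)S`.

How high should the barrier of such a step be? The forecaster reasoned that the new double bond would be conjugated with the aldehyde group. It reasoned that the methoxy group on C8 would donate into that double bond. Both effects should bring the barrier down somewhat. Against that, the forecaster argued that the aldehyde group would disfavour positive character on C3 during the lengthening of C3-O2, and that this should keep the barrier from falling far.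

And the saddle itself? The forecaster expected C3-O2 to be strongly stretched there, with H8-C8 stretched less. It thought H8 should sit roughly midway between C8 and S4. The forecaster concluded that the transition state would be central.

Each of these points needs a number, and the height of the saddle is the plainest place to begin. The setting, unless another is named: electronic energy, ωB97M-V/def2-TZVP//B3LYP-D3(BJ)/def2-SVP, the gas phase, with a barrier measured from the minimum at the reactant end of the path. For the climb to the saddle, the calculation gives a 45.2 kcal/mol barrier above the minimum at the reactant end of the path, in electronic energy at ωB97M-V/def2-TZVP//B3LYP-D3(BJ)/def2-SVP in the gas phase. The blind forecast of 33.0 kcal/mol for the barrier in electronic energy above the minimum at the reactant end of the path at ωB97M-V/def2-TZVP//B3LYP-D3(BJ)/def2-SVP in the gas phase was 12.2 kcal/mol too low. What separates the two ends of the path? Here the computed answer is a reaction energy of -7.6 kcal/mol between the minima at the two ends of the path, in electronic energy at ωB97M-V/def2-TZVP//B3LYP-D3(BJ)/def2-SVP in the gas phase.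

Where do the atoms stand at the saddle? Distances answer that, one bond at a time. Take the bond that must give up its hydrogen: the path shows an H8-C8 distance of 1.10 Å at the reactant end of the path and then an H8-C8 distance of 1.19 Å at the transition state. The forecast of 1.38 Å for H8-C8 was 0.19 Å too long. The carbon-oxygen bond on the other side of the ring needs the same pair of numbers. In the calculation there is a C3-O2 distance of 1.45 Å at the reactant end of the path and then a C3-O2 distance of 2.01 Å at the transition state. The forecast of 2.05 Å for C3-O2 was 0.04 Å too long, which counts as a hit. Where has the new partner of the hydrogen got to? The optimised structures have an H8-S4 distance of 1.93 Å and then an H8-S4 distance of 1.35 Å at the product end of the path.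

Lengths of different bonds are hard to compare with one another, and a common scale is needed. Bond orders are Wiberg bond orders in the IAO basis and charges are IAO charges, at B3LYP-D3(BJ)/def2-SVP. The saddle has an H8-C8 bond order of 0.66 at the transition state, an H8-S4 bond order of 0.23 and a C3-O2 bond order of 0.35. Elsewhere in the ring it has a C8-C3 bond order of 1.20, an O2-C6 bond order of 1.43 and a C6-S4 bond order of 1.34.

What do these values mean as progress toward the product? C3-O2 has covered 60% of the way to its product bond order at the transition state. H8-C8 has covered 28% of the way to its product bond order, and H8-S4 has covered 23% of the way to its product bond order. Which bond stands in front at the saddle? At the transition state, C3-O2 is further along than H8-C8, and at the transition state, C3-O2 is further along than H8-S4. And the sequence along the whole path? Along the path the bonds change in one stage, and along the path C3-O2 changes before H8-C8.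

One question remains: where does the saddle lie between the two ends? The three forming and breaking bonds have made 37% of their change in bond order on average at the transition state. The blind forecast that the transition state would be central does not hold: this is an early transition state.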